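On seeing `C1COC(/[CH:7]=[CH:6]/[O:2][CH2:8][CH:5]=[CH2:3])O1` beside `C1COC([C@@H:7]([CH2:3][CH:5]=[CH2:8])[CH:6]=[O:2])O1`, the forecaster thought of a sigmatropic shift of an allyl vinyl ether through a cyclic arrangement of the reacting atoms. What the drawings themselves say is plain enough. O2 links the vinyl carbon C6 to the allyl methylene C8. C7, at the other end of the vinyl unit, carries the dioxolane ring, a ring of five atoms as drawn. In the product C7 is joined to C3 and O2 belongs to an aldehyde. C7-C3 forms and O2-C8 breaks. C6-O2 rises to a double bond, and so does C8-C5. C7-C6 drops to a single bond, and C5-C3 likewise drops to a single bond. The six labelled atoms close a ring of six at the transition state, and the chair form is the one treated.

For the barrier, the forecaster reasoned from the value that it associated with the unsubstituted parent rearrangement without any solvent. It thought that the acetal group on C7 should stabilise whatever radical or charge character develops at that carbon, and that this effect would be small. The forecaster assumed no help from the allyl fragment, since that fragment carries no substituent. It therefore expected a barrier somewhat below the parent's. The forecaster judged that neither the dispersion correction nor the larger basis set would shift this estimate much.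

On geometry, the forecaster pictured a transition state in which the carbon-oxygen bond would already be appreciably stretched while the new carbon-carbon bond would still be long. It reasoned that the acetal group should delay the closing of the carbon-carbon bond somewhat, and it expected the forming distance toward the upper end of its range for that reason. The breaking bond was expected in the middle of the range that the forecaster thought usual. As for the position of the transition state, the forecaster argued that both bond changes should be roughly midway, and it concluded that the position would be central.

The optimised chair saddle point is characterised by a single imaginary frequency of 435i cm-1. Its geometry can be taken one bond at a time. The new carbon-carbon contact appears as C7-C3 measuring 2.34 Å at the transition state, against C7-C3 measuring 1.54 Å at the product end of the path. For this distance, the blind forecast of 2.28 Å for C7-C3 at the transition state was 0.06 Å too short, which counts as a hit. The ether bond starts as O2-C8 measuring 1.42 Å at the reactant end of the path, and the saddle point has O2-C8 measuring 1.91 Å at the transition state. The forecast of 2.05 Å for O2-C8 was 0.14 Å too long, which counts as a hit.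

How much bonding is present at these distances is a separate question, and for that a convention is needed: the charges are IAO charges and the bond orders are of Wiberg's kind, in the IAO basis, at B3LYP-D3(BJ)/def2-SVP. By this measure the saddle point has C7-C3 with a bond order of 0.30 at the transition state and O2-C8 with a bond order of 0.44. The four bonds that only change order stand between single and double: C6-O2 with a bond order of 1.39, C8-C5 with a bond order of 1.38 and C7-C6 with a bond order of 1.48, and finally C5-C3 with a bond order of 1.55. Expressed as progress, C7-C3 stands at 31% of its change in bond order, and O2-C8 stands at 53% of its change in bond order. O2-C8 is further along than C7-C3 at the transition state. The motion along the imaginary mode is divided between the two bonds as well: of the stretching of the two forming and breaking bonds in the imaginary mode, O2-C8 makes up 59%. As to the course of the rearrangement as a whole, the path runs in one stage. On average the two forming and breaking bonds stand at 42% of their change in bond order at the transition state. Regarding where the saddle point lies between the two ends, the blind forecast that the transition state would be central holds: this is a central transition state.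

The energies remain. Their convention is stated once: the level is B3LYP-D3(BJ)/def2-TZVP//B3LYP-D3(BJ)/def2-SVP in the gas phase and the energies are given in electronic energy, unless something else is named; a barrier is counted from the reactant at its lowest located minimum. The rearrangement to the aldehyde comes with a -15.7 kcal/mol reaction energy in electronic energy between the separate, relaxed molecules of the two sides at B3LYP-D3(BJ)/def2-TZVP//B3LYP-D3(BJ)/def2-SVP in the gas phase. The climb to the chair saddle point is a barrier in electronic energy above the reactant at its lowest located minimum at B3LYP-D3(BJ)/def2-TZVP//B3LYP-D3(BJ)/def2-SVP in the gas phase that comes to 26.6 kcal/mol. On this last item, the blind forecast of 28.0 kcal/mol for the barrier in electronic energy above the reactant at its lowest located minimum at B3LYP-D3(BJ)/def2-TZVP//B3LYP-D3(BJ)/def2-SVP in the gas phase was 1.4 kcal/mol too high, which counts as a hit.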